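`C=[C:5]=[CH2:9].N[CH2:7][CH2:3]N`

Take the ring of six reacting atoms at the saddle point of this step, C5, C9, H3, C3, C7 and H7, and keep it in view as you read the reaction as drawn: `C=[C:5]=[CH2:9].N[CH2:7][CH2:3]N>>C=[CH:5][CH3:9].N/[CH:7]=[CH:3]/N`. Sorted by what happens to the bonds, this step stands with steps that start from two molecules, from a public data set, recomputed at one level, in which likewise two carbon-hydrogen bonds form, two carbon-hydrogen bonds break, a carbon-carbon single bond becomes a double bond and a carbon-carbon double bond becomes a single bond. The class takes in which changing bonds share an atom and leaves out all else in a structure; in size the members go up to 10 non-hydrogen atoms. What do you have on the left? One molecule is allene, three carbons in a row joined by two double bonds. Its central carbon is C5, which bears no hydrogen as drawn, and C9 is one of its two methylene ends. The other molecule is ethylenediamine: C7 and C3 are joined by a single bond, and each bears an amino group and two hydrogens. Among those hydrogens, H7 sits on C7 and H3 sits on C3. Which bonds change? H7-C7 breaks and C5-H7 forms. H3-C3 breaks and C9-H3 forms. C7-C3 rises to a double bond, and C9-C5 drops to a single bond. What is new on the right? The allene has become propene, with the former H7 on C5 and with C9 now a methyl carbon bearing the former H3. The diamine has become a diaminoethene, with one amino group and one hydrogen on each alkene carbon and the two amino groups trans as drawn. One level throughout, B3LYP-D3(BJ)/def2-SVP, gas phase, geometries and harmonic frequencies included; in this class two molecules meet at the saddle point; each barrier is taken from the separated molecules. The zero-point energy is the vibrational energy left at absolute zero; the saddle point's share less the starting point's is added to the electronic barrier. -3.1 kcal/mol: that is the correction of this step, whose barrier is 39.3 kcal/mol in electronic energy and 36.2 kcal/mol with zero-point energy. Counted over 74 of the class's steps, the correction has a median of -3.3 kcal/mol; the middle four fifths reach from -4.0 kcal/mol to -2.7 kcal/mol; the step told here lies inside that range. An estimate for a further step of the class: its electronic barrier with 3.3 kcal/mol taken off, give or take 0.7 kcal/mol; at least four counted steps in five bear that out. On this step the rule predicts 36.0 kcal/mol, the calculation finds 36.2 kcal/mol, 0.2 kcal/mol away, inside the margin. With the geometries unchanged, a better level, ωB97M-V/def2-TZVP, gives this step an electronic barrier of 50.5 kcal/mol.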